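Look at what the forecaster had in front of it, and you will see what you have in front of you now: `[C@H]([C@@H](C(OCc1[nH][cH:3][c:1]([O:7][C:9]([CH:5]=[CH2:2])(C)C)c(c1)=O)=O)NC(OCc1ccccc1)=O)(C)CC>>CC[C@H](C)[C@@H](C(=O)OCC1=CC([C:1](=[O:7])[C@H:3]([CH2:2][CH:5]=[C:9](C)C)N1)=O)NC(OCc1ccccc1)=O`. It could see these structures, the bonds that change and the question asked of them. It could see no number of the calculation.

This is the Claisen rearrangement of an allyl aryl ether.

What can you read off the drawing? In the reactant O7 joins ring carbon C1 to C9, and C9 carries two methyl groups and a vinyl group made of C5 and C2. Ring carbon C3 stands between C1 and the ring nitrogen. Between the two drawings C2-C3 forms and C9-O7 breaks. O7-C1 rises to a double bond, and C1-C3 becomes single. At the other end of the chain, C5-C9 becomes double, and C2-C5 becomes a single bond.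

What did the forecaster make of this? The forecaster reasoned that the pyridone ring was only weakly aromatic and would have less to give up. It reasoned that the two methyl groups would weaken the carbon-oxygen bond and would stabilise positive character at C9. The forecaster expected C3 to be a good nucleophile toward C2 because it sat next to the ring nitrogen, but that reason is mistaken: the nitrogen's lone pair enriches the far carbon, C1, and it is O7 that enriches C3. The forecaster judged that the two adjacent carbonyl groups of the product would offer weak stabilisation, and that the gas phase would give separating charge no help. For the geometry, the forecaster reasoned that the tertiary centre at C9 would let C9-O7 stretch ahead of C2-C3 formation. It expected C2-C3 to stay long, with loose bonding between two fragments at the saddle point.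

Now you can turn to the calculation. Energies and geometries were taken from OrbMol v2, which is a neural network potential. The measure is gas-phase electronic energy, from the minimum at the start of the path.

What separates the two sides of the step? The computation finds a reaction energy of -1.0 kcal/mol between the two end minima. And how high is the step itself? Here you meet a barrier that comes to 30.1 kcal/mol. The blind forecast of 28.0 kcal/mol for the barrier proved 2.1 kcal/mol too low. The barrier comes from a single initial conformer.

How far have the bonds changed at the transition state? The Wiberg bond orders stem from GFN2-xTB. At C1 you find O7-C1 with a bond order of 1.48 in the transition state and C1-C3 with a bond order of 1.26. Along the three-carbon chain you find C5-C9 with a bond order of 1.38 and C2-C5 with a bond order of 1.50.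

What about the carbon-oxygen bond that breaks? The optimised reactant has C9-O7 measuring 1.46 Å at the path's reactant end. The saddle point shows C9-O7 with a bond order of 0.28 at the transition state and a C9-O7 distance of 2.09 Å in the transition structure. The guess of 2.30 Å for C9-O7 was 0.21 Å too long.

And the new carbon-carbon bond? The product has C2-C3 of length 1.55 Å at the path's end. The saddle point shows C2-C3 with a bond order of 0.32 in the transition state and a C2-C3 distance of 2.20 Å in the transition state. The guess of 2.40 Å for C2-C3 was 0.20 Å too long. The potential was built to copy ωB97M-V with def2-TZVPD. The energy of the saddle point was lowered by three tenths of a kcal/mol, a correction fitted to DFT on similar steps.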